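The drawing of the reaction gives the groups on and next to the reacting atoms: `[H]/N=[CH:1]\[CH2:7]/[CH:3]=[N:9]/N>>[H]/N=[CH:1]\[N:9](N)[CH:3]=[CH2:7]`. Its class: steps of two public data sets, computed anew, in which bonds between the same elements form, break and change their order in the same pattern.

What is the reactant? It is an open chain of three carbons, C1, C7 and C3, with a carbon-nitrogen double bond at each end. At one end, C1 bears one hydrogen and is double-bonded to an imine nitrogen that carries a hydrogen of its own. At the other end, C3 bears one hydrogen and is double-bonded to N9, and N9 carries an amino group, so this end of the chain is a hydrazone. Between them stands C7, a methylene carbon with two hydrogens.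

What else sits at the four reacting atoms? Nothing beyond these groups: the chain has no carbon substituent, and neither species carries a formal charge. Reactant and product are isomers, with the same count of each element on both sides.

Which bonds change? C1-N9 forms and C7-C1 breaks, in the same step. C7-C3 rises to a double bond, and C3-N9 drops to a single bond. C1 thus takes its hydrogen and its imine nitrogen from C7 over to N9. At the saddle point, C1, C7, C3 and N9 form a ring of four atoms.

What is new in the product? N9 now bears three groups: the amino group, C1 with its imine, and C3. C3 and C7 make up a vinyl group on N9, with C7 as its methylene end.

Counted from the minimum at the reactant end of the path: electronic energies, gas phase, geometries from B3LYP-D3(BJ)/def2-SVP throughout. This step's barrier is 68.1 kcal/mol at B3LYP/def2-SVP and 67.4 kcal/mol at B3LYP-D3(BJ)/def2-SVP: it moves by -0.7 kcal/mol. Eight of ten of the 282 steps of its class computed alike show a move between -0.8 kcal/mol and +0.5 kcal/mol, with a median of -0.1 kcal/mol: this step lies inside that span. The class's median move, -0.1 kcal/mol, is small: what counts on a next step of this class computed alike is the allowance: the barrier at B3LYP/def2-SVP with the median added came within 0.7 kcal/mol of the barrier at B3LYP-D3(BJ)/def2-SVP in eight of ten or more of these steps. This step's own sum, 68.0 kcal/mol, misses its barrier at B3LYP-D3(BJ)/def2-SVP by 0.6 kcal/mol: within the allowance; with nothing added the two barriers lie 0.7 kcal/mol apart; this step is itself among the 282 steps counted.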